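Question: how does `CN(N)C(=O)CC#N` come apart into `C=C=O` and `CN(N)C#N`, where on the path does the transition state lie, and how high is the barrier?

Start from the drawn structures, `C[N:3](N)[C:5](=O)[CH2:2][C:1]#N>>O=[C:5]=[CH2:2].C[N:3](N)[C:1]#N`. The nitrogen N3 carries a methyl group and an amino group and is bonded to the carbonyl carbon C5. C5 is bonded to the methylene carbon C2. C2 holds the cyano group through its carbon C1. In the products N3 keeps its methyl and amino groups but is attached to the cyano carbon, and the carbonyl carbon and the methylene carbon leave as one small molecule. Three bonds are therefore rewritten. N3-C1 forms. C2-C1 breaks. N3-C5 breaks. C2-C5 gains double-bond character. The reacting atoms N3, C5, C2 and C1 make a ring of four atoms at the transition state.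

From the structures alone, the forecaster reasoned that the amino group should make the lone pair on N3 a good nucleophile (a mistake, as N3 is an amide-type nitrogen and a poor nucleophile, with its lone pair delocalised into the carbonyl group) and that the cyano carbon should be electrophilic. It reasoned that the motion would therefore begin with N3 reaching for C1. The two cleavages were expected to trail this bond formation, so that N3-C1 would change before N3-C5. The forecaster concluded that the path would run in two stages, ring closure and then fragmentation. The forecaster argued that one stable molecule would be turned into two less stabilised fragments, so the transition state should be late. The forecaster thought that a four-centre process should be costly because its forming and breaking bonds could not all be well aligned at once, and it guessed the barrier on that reasoning.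

Now the path itself, from the reactant end. Two conventions are needed: barriers are counted from the minimum at the reactant end of the path; unless something else is named they are given in electronic energy, in the gas phase, at B3LYP-D3(BJ)/def2-SVP, and the bond orders are of Wiberg's kind, in the IAO basis.

The thing to look at near the start of the stretch is the gap between N3 and the cyano carbon, set beside the two bonds that are still drawn as single bonds: 1% into the stretch of the path in which the bonds change, the electronic energy at B3LYP-D3(BJ)/def2-SVP in the gas phase stands at 26.5 kcal/mol above the minimum at the reactant end of the path; N3-C1 is 2.33 Å long (bond order 0.04), C2-C1 is 1.48 Å long (1.04), N3-C5 is 1.39 Å long (1.08).

Next, go to the top of the profile and look at the same three contacts in the four-membered ring. In the calculation, 50% into that stretch the energy stands at 80.5 kcal/mol; N3-C1 is 1.49 Å long (bond order 0.85), C2-C1 is 1.98 Å long (0.42), N3-C5 is 1.68 Å long (0.64).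

Where does the transition state lie? By the computed path, the transition state lies at 49% of the stretch of the path in which the bonds change. On its position, the blind forecast that the transition state would be late does not hold: judged by how far the bond changes have come, the transition state is central.

Do the bonds change one after the other? For the new bond, N3-C1 reaches half of its change at 37% of the stretch of the path in which the bonds change. For the two that are given up, C2-C1 reaches half of its change at 46% of that stretch, and N3-C5 reaches half of its change at 53% of that stretch. As to the sequence, the blind forecast that N3-C1 would change before N3-C5 along the path has the numbers leaning in its favour: they put N3-C1 ahead, though not by enough on every measure for a firm call. The forecast that the path would run in two stages does not hold: the path has a single stage.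

How high is the barrier? The top of the path corresponds to an 80.5 kcal/mol barrier in electronic energy above the minimum at the reactant end of the path at B3LYP-D3(BJ)/def2-SVP in the gas phase. A single-point energy on the same geometries yields an 82.2 kcal/mol barrier in electronic energy above the minimum at the reactant end of the path at ωB97M-V/def2-TZVP//B3LYP-D3(BJ)/def2-SVP in the gas phase. Concerning the height, the blind forecast of 52.0 kcal/mol for the barrier in electronic energy above the minimum at the reactant end of the path at B3LYP-D3(BJ)/def2-SVP in the gas phase was 28.5 kcal/mol too low.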